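`C[C:7]([CH:5]=[CH2:6])=[CH2:8].C[N:1]=[O:9]>>C[C:7]1=[CH:5][CH2:6][O:9][N:1](C)[CH2:8]1`

`CC(=O)O[C:7]([CH:5]=[CH2:6])=[CH2:8].C[N:1]=[O:9]>>CC(=O)O[C:7]1=[CH:5][CH2:6][O:9][N:1](C)[CH2:8]1`

The two reactions drawn here belong to one class: read from left to right, each is a hetero-Diels-Alder reaction of a diene with a heterodienophile.

One swap separates the two drawings: the methyl group on C7 in the methyl member is replaced by an acetoxy group in the acetoxy member, attached to C7 through its single-bonded ester oxygen. Everything else is shared. The diene of the methyl member is isoprene; the diene of the acetoxy member has the same four-carbon chain, running C8, C7, C5, C6, with the ester group in place of the methyl. The partner in both is nitrosomethane, with a methyl on N1 and O9 doubly bonded to N1.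

Note for later: the new bonds are C8-N1 and C6-O9, and no bond is drawn as breaking outright. C8-C7 drops to a single bond, C5-C6 drops to a single bond, N1-O9 drops to a single bond, and C7-C5 rises to a double bond. C7 forms no new bond itself. It is an inner diene carbon, right next to C8, with C5 between it and C6. Each product is a six-membered dihydro-oxazine ring, running C7, C5, C6, O9, N1, C8, with the methyl on N1 and the varied group on C7.

Gaps of 1.0 kcal/mol or less are left uncalled; the energies at both levels rest on the geometries optimised at B3LYP-D3(BJ)/def2-SVP; electronic energy and the gas phase hold for every barrier here; the two barriers have one kind of zero: the separated molecules.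

At M06-2X/def2-TZVP the calculation gives 21.9 kcal/mol for the methyl member and 20.5 kcal/mol for the acetoxy member: the two lie 1.4 kcal/mol apart, and the acetoxy member has the lower barrier.

The methyl member's barrier stands at 22.2 kcal/mol and the acetoxy member's at 20.8 kcal/mol at ωB97M-V/def2-TZVP; between the two lies a gap of 1.4 kcal/mol, the acetoxy member being the lower.

From M06-2X/def2-TZVP to ωB97M-V/def2-TZVP the methyl member's barrier moves by +0.3 kcal/mol and the acetoxy member's by +0.3 kcal/mol: taken as the acetoxy member's barrier less the methyl member's, the gap is -1.4 kcal/mol before the change and after, no move to the tenth.

Over 527 counted pairs, made of 530 reactions of this class, a barrier's move has a median size of 0.5 kcal/mol, a gap's move one of 0.2 kcal/mol, and eight of ten gaps move by no more than 0.4 kcal/mol; the order that is called at M06-2X/def2-TZVP, in 379 pairs, stands at ωB97M-V/def2-TZVP in 361, is turned round in none and is too close to call in 18; this pair is one of those counted.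

Should a further pair of this class come up, carry the gap over from M06-2X/def2-TZVP to ωB97M-V/def2-TZVP unchanged and allow 0.4 kcal/mol, which covers eight cases of ten; against a gap's 0.2 kcal/mol, a barrier's own median move is 0.5 kcal/mol: twice as much or more; how true either level is lies outside these numbers.

Here the gap moves by 0.0 kcal/mol and so lies within the 0.4 kcal/mol that eight of ten keep; and the order stands: the lower barrier is the acetoxy member's at M06-2X/def2-TZVP and at ωB97M-V/def2-TZVP.

How often such an estimate holds was counted on some computed cases of the class; for further cases it may hold less often.

Each member's transition state is the exo one; the endo paths are not compared here.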